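Start with the frontier orbitals of two molecules: partner A is `F[C:4]Cl`, which bears C4, and partner B is `[SiH3:7]c1ccccc1`, which bears H7 and Si7. The calculation places the HOMO of partner A at -7.6 eV at B3LYP-D3(BJ)/def2-SVP and the LUMO of partner A at -3.0 eV at B3LYP-D3(BJ)/def2-SVP. Next to them stand the HOMO of partner B at -7.1 eV at B3LYP-D3(BJ)/def2-SVP and the LUMO of partner B at -0.8 eV at B3LYP-D3(BJ)/def2-SVP. Which filled orbital and which empty orbital face each other across the narrower gap? The gap from the HOMO of partner B to the LUMO of partner A at B3LYP-D3(BJ)/def2-SVP, 4.1 eV, is smaller than the gap from the HOMO of partner A to the LUMO of partner B at B3LYP-D3(BJ)/def2-SVP, 6.9 eV.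

Now look at the whole step as drawn: `F[C:4]Cl.c1ccc([SiH3:7])cc1>>F[C@@H:4](Cl)[SiH2:7]c1ccccc1`. As drawn, from left to right, this step is an insertion of a singlet carbene into the Si-H bond of a hydrosilane. What has to happen to the atoms? On the left, C4 carries a fluorine and a chlorine and nothing else. On the right, it also holds Si7 and H7. Si7 starts with a phenyl ring and three hydrogens, H7 among them. So C4-Si7 forms, C4-H7 forms and Si7-H7 breaks: you have two bonds forming and one breaking, all around a single hydrogen and two heavy atoms.

Do these changes come in one stage, or in more than one? Along the path the bonds change in one stage. What does the saddle point look like, then? The optimised structure has 2.19 Å for C4-Si7 and 1.83 Å for C4-H7 and 1.56 Å for Si7-H7 at the transition state. For scale, take Si7-H7 at 1.49 Å at the reactant end of the path. At the other end of the step you find C4-Si7 at 1.92 Å at the product end of the path and C4-H7 at 1.10 Å.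

Lengths are one measure, and bond orders are another. By bond order is meant the Wiberg bond order in the IAO basis, by charge the IAO charge, at B3LYP-D3(BJ)/def2-SVP. How far has each bond come? C4-Si7 stands at 48% of its change in bond order at the transition state, and C4-H7 stands at 31% of its change in bond order. For the breaking bond, Si7-H7 stands at 35% of its change in bond order. Which of the two new bonds has come further? C4-Si7 is further along than C4-H7 at the transition state: the bond order of C4-Si7 at the transition state, 0.42, is larger than that of C4-H7, 0.29. And the two bonds to H7? At the transition state, Si7-H7 and C4-H7 are about equally far along. Where between the two ends does this point lie? The three forming and breaking bonds have made 38% of their change in bond order on average at the transition state. This is an early transition state.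

Back to the orbitals: which partner gives electrons? Partner B has given up 0.10 e of charge at the transition state.

How high is the climb? Unless something else is named, an energy here is an electronic energy at ωB97M-V/def2-TZVP on geometries from B3LYP-D3(BJ)/def2-SVP in the gas phase and a barrier is counted from the complex of the two partners. For this step the calculation gives an 8.2 kcal/mol barrier at ωB97M-V/def2-TZVP//B3LYP-D3(BJ)/def2-SVP in the gas phase, in electronic energy, above the complex of the two partners. And where does the step end? You arrive at a -64.9 kcal/mol reaction energy at ωB97M-V/def2-TZVP//B3LYP-D3(BJ)/def2-SVP in the gas phase, in electronic energy, between the minima at the two ends of the path.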